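What does this azimine do with this alkyne, bond by bond?

Your question is a good one to answer with the structures in front of us. Let's take it slowly, and begin at the reactant end of the path, where every bond is still as drawn. Here is the whole change: `C/[N:6]=[N+:5](\C)[N-:3]c1c(F)c(F)c(F)c(F)c1F.C[C:4]#[CH:8]>>C[N:6]1[N:5](C)[N:3](c2c(F)c(F)c(F)c(F)c2F)[CH:8]=[C:4]1C`. As drawn, from left to right, this step is a 1,3-dipolar cycloaddition of an azimine to an alkyne.

Now read the labels on the left side. The chain of three nitrogens runs N6, N5, N3. N6 carries a methyl group and a double bond to N5. N5 carries a second methyl group and the formal positive charge. N3 carries the formal negative charge and a pentafluorophenyl ring. In the alkyne, C4 carries a methyl group, C8 carries a hydrogen, and C4-C8 is a triple bond.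

Now the right side. N6 is bonded to C4 and N3 is bonded to C8, so two bonds form: N6-C4 and N3-C8. N6-N5 drops to a single bond. C4-C8 is drawn double there. The formal charges are gone, and the product as drawn has a five-membered ring. Each methyl group, the hydrogen on C8 and the pentafluorophenyl ring stay on the atoms that carried them.

Two conventions come in here. Unless something else is named, an energy here is an electronic energy at B3LYP-D3(BJ)/def2-SVP in the gas phase, and a barrier is counted from the complex of the two partners. The charges are IAO charges and the bond orders are of Wiberg's kind, in the IAO basis.

The atoms to keep in view are N6 and C4 at one end of the chain, N3 and C8 at the other. Look at N6-C4 and N3-C8: at 24% of the stretch of the path in which the bonds change the electronic energy at B3LYP-D3(BJ)/def2-SVP in the gas phase is 16.1 kcal/mol above the complex of the two partners, with N6-C4 at 2.28 Å (bond order 0.18), N3-C8 at 2.39 Å (0.15).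

Where does the transition state lie? The transition state comes at 43% of the stretch of the path in which the bonds change. Judged by how far the bond changes have come, the transition state is early.

How high does it stand? The calculation finds a 19.5 kcal/mol barrier in electronic energy above the complex of the two partners at B3LYP-D3(BJ)/def2-SVP in the gas phase. Beside it stands a 23.7 kcal/mol barrier in electronic energy above the complex of the two partners at ωB97M-V/def2-TZVP//B3LYP-D3(BJ)/def2-SVP in the gas phase. Along the path the bonds change in one stage.

Now go beyond the transition state. Look again at N6-C4 and N3-C8: at 99% of the stretch of the path in which the bonds change the electronic energy at B3LYP-D3(BJ)/def2-SVP in the gas phase is 26.4 kcal/mol below the complex of the two partners, with N6-C4 at 1.47 Å (bond order 1.05), N3-C8 at 1.61 Å (0.90).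

The point at 99% of that stretch is not the path's end: its energy stands 18.9 kcal/mol above the minimum at the product end of the path. The calculation gives a reaction energy in electronic energy between the minima at the two ends of the path at B3LYP-D3(BJ)/def2-SVP in the gas phase that comes to -45.3 kcal/mol.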